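Two things stay the same in both reactions: the diene `Cl/[CH:2]=[CH:9]/[CH:7]=[CH2:3]` and the aldehyde group that adds to it. The first reaction, with all reacting atoms labelled, is `Cl/[CH:2]=[CH:9]/[CH:7]=[CH2:3].CN(C)C(=O)C[CH:1]=[O:8]>>CN(C)C(=O)C[C@H:1]1[C@H:2](Cl)[CH:9]=[CH:7][CH2:3][O:8]1`. Reading the drawing, C2-C1 forms and C3-O8 forms, closing a six-membered ring. C1-O8 drops to a single bond. C2-C9 and C7-C3 each drop to a single bond, and C9-C7 rises to a double bond.

What differs is one group. The dimethylcarbamoyl group of that reaction gives way to the 4-pyridyl group in the partner `c1cc(C[CH:1]=[O:8])ccn1`. In each partner the group stands on the methylene carbon bonded to C1. That methylene carbon is next to an atom that gains a bond, and the group itself lies one atom further off. Two things have to be known. Does a change at that distance reach the barrier at all? And does it reach the new bonds?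

A barrier means little until its terms are fixed: the level is ωB97M-V/def2-TZVP//B3LYP-D3(BJ)/def2-SVP in the gas phase, the energies are given in electronic energy and a barrier is counted from the separated molecules, unless something else is named. With those terms, going from the dimethylcarbamoyl member to the 4-pyridyl member raises the barrier in electronic energy above the separated molecules at ωB97M-V/def2-TZVP//B3LYP-D3(BJ)/def2-SVP in the gas phase by 1.1 kcal/mol, from 22.5 kcal/mol to 23.6 kcal/mol.

Now the saddle points. In each member the reacting atoms form a ring of six atoms, exo. The bond to examine next is C2-C1, whose atom C1 stands closest to the varied group. Then comes C3-O8, at the other side of the ring. Progress needs a definition too: by bond order is meant the Wiberg bond order in the IAO basis, at B3LYP-D3(BJ)/def2-SVP. What do the lengths of these two bonds, their progress and their evenness look like in each member? The two members are about the same in the C2-C1 distance, the C3-O8 distance, the mean share of their change in bond order that the two forming bonds have made and the synchronicity, all at the transition state.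

Where on the path does the saddle point stand? In the calculation, the transition state is central in both members.

And where does the step end? Here the two products enter, each a ring bearing its own group: the reaction energy in electronic energy between the separate, relaxed molecules of the two sides at ωB97M-V/def2-TZVP//B3LYP-D3(BJ)/def2-SVP in the gas phase for the dimethylcarbamoyl member, -29.0 kcal/mol, is higher than that for the 4-pyridyl member, -30.7 kcal/mol.

A sceptic still has to ask how much of the barrier comparison hangs on the method behind the energies. For the geometry's own method, the barrier in electronic energy above the separated molecules at B3LYP-D3(BJ)/def2-SVP in the gas phase for the dimethylcarbamoyl member, 15.5 kcal/mol, is lower than that for the 4-pyridyl member, 16.9 kcal/mol.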